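In `[CH:2]#[N+:8][NH-:6].COC(=O)[C:4]#[C:1]C(F)(F)F>>COC(=O)[c:4]1[nH:6][n:8][cH:2][c:1]1C(F)(F)F`, a trifluoromethyl group sits on C1 and an ester group on C4, the two carbons of the alkyne, while in the other molecule one hydrogen sits on C2 and one on N6.

The step drawn here, read from left to right, is a 1,3-dipolar cycloaddition of a nitrile imine to an alkyne.

What is each molecule? The smaller one on the left is a chain of three atoms: C2 is triple-bonded to N8, and N8 is singly bonded to N6. It bears a formal positive charge on N8 and a formal negative charge on N6. Its partner holds the triple bond C1-C4. The right side is the single molecule `COC(=O)c1[nH]ncc1C(F)(F)F`, drawn with no formal charges and with a ring of five atoms, three carbons and two nitrogens.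

Which bonds are new? Two bonds form, C2-C1 and N6-C4, and the ring reads C4, N6, N8, C2, C1 and back to C4.

Which bonds are gone? No bond breaks. C2-N8 and C1-C4, triple on the left, stand as ring bonds on the right.

What are the new neighbours? The carbon with the ester group has N6 beside it, and the carbon with the trifluoromethyl group has C2 beside it.

Each reaction energy is taken between the separate, relaxed molecules of the two sides; the comparison is of electronic energies in the gas phase; the geometries come from B3LYP-D3(BJ)/def2-SVP and stay the same at both levels.

This step's reaction energy reads -121.9 kcal/mol at M06-2X/def2-TZVP and -124.7 kcal/mol at ωB97M-V/def2-TZVP: a shift of -2.8 kcal/mol.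

For this class (384 counted steps), the median shift is -4.0 kcal/mol, with eight of ten between -5.1 kcal/mol and -3.1 kcal/mol; among those counted, this step lies over that span.

For a further step in this class, take 4.0 kcal/mol off the value at M06-2X/def2-TZVP, and the result estimates that step's reaction energy at ωB97M-V/def2-TZVP; 1.1 kcal/mol is the margin, as far as that span reaches from the median; it is the shift's spread that the margin measures: how near either level comes to the true value is another matter.

Applied to this step, the rule turns -121.9 kcal/mol into -125.9 kcal/mol (less 4.0 kcal/mol); the value computed at ωB97M-V/def2-TZVP is -124.7 kcal/mol; the two values lie 1.2 kcal/mol apart, outside the margin.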